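At the reactant end of the path, before any bond has started to change, the reaction as drawn is `C/[N+:5]([CH2-:6])=[CH:3]/[C:7](C)=O.CO[CH:4]=[CH2:1]>>CO[C@@H:4]1[C@@H:3]([C:7](C)=O)[N:5](C)[CH2:6][CH2:1]1`. As drawn, from left to right, this step is a 1,3-dipolar cycloaddition of an azomethine ylide to an alkene. The ylide partner, `[CH2-:6]/[N+:5](C)=[CH:3]\[C:7](C)=O`, has a reacting core of three atoms in a chain: C3, N5 and C6. N5 stands in the middle of that chain and carries a formal positive charge and a methyl group. C6 is a methylene end with a formal negative charge, joined to N5 by a single bond as drawn. C3 is joined to N5 by the drawn double bond; it bears one hydrogen and an acetyl group, whose carbonyl carbon is C7. The alkene partner, `[CH2:1]=[CH:4]OC`, has two reacting atoms, C4 and C1, joined by a double bond. C4 bears one hydrogen and a methoxy group, with the oxygen directly on that carbon. C1 is an unsubstituted methylene end.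

Between these two molecules, two new carbon-carbon bonds form. C3-C4 forms between the acetyl-bearing carbon of the ylide and the methoxy-bearing carbon of the alkene. C6-C1 forms between the two methylene ends. C4-C1 drops to a single bond. No bond breaks in this step as drawn. In the product, `CO[C@H:4]1[CH2:1][CH2:6][N:5](C)[C@@H:3]1[C:7](C)=O`, the atoms C3, N5, C6, C1 and C4 make up a five-membered ring. N5 is there a neutral nitrogen with three single bonds, to its methyl group, to C3 and to C6, and the formal charges of the ylide are gone. The acetyl group stays on C3 and the methoxy group stays on C4, on neighbouring ring carbons, and the product is drawn with defined stereocentres at these two atoms. C6 and C1 are adjacent methylene groups of the ring. The saddle point of this step is endo, with the acetyl carbonyl group s-cis to the reacting C3-N5 double bond.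

How far a bond has come means the share that it has made of its change in Wiberg bond order between the path's two ends; energies are electronic, at B3LYP-D3(BJ)/def2-SVP, in the gas phase, counted from the complex of the two partners. The step has a barrier of 7.7 kcal/mol and a reaction energy of -38.8 kcal/mol. At the saddle point C3-C4 measures 2.65 Å (bond order 0.19) and C6-C1 measures 2.12 Å (bond order 0.42). At the saddle point the two forming bonds have come 30% of their way on the mean; its class, 258 steps computed alike, has a median of 27%, with eight of ten from 20% to 30%: this step lies at the upper edge of that span, within a point of its end. Up to a reaction energy of -43.0 kcal/mol, their median, these steps make up the more downhill half, with saddle points at a median of 26%; the other half at 27%: within a point of each other: in this class the two halves do not part; this step is of the less downhill half. Taken class by class, 87 classes computed alike: the classes' saddle points lie at a median of 27% in the third with the most downhill median reaction energies (-107.9 kcal/mol to -31.5 kcal/mol), 39% in the middle third, 51% in the third at the uphill end (-9.5 kcal/mol to +39.7 kcal/mol); this step's class, at -43.0 kcal/mol, belongs to the first third; for related steps textbooks know this direction, the more downhill the earlier the saddle point, as the Hammond postulate. In this step's class the bonds have come within 7 points of the class's median in eight of ten or more of the steps: so much to allow for on a next step of the class. On the same geometries the more reliable ωB97M-V/def2-TZVP gives this step a reaction energy of -46.8 kcal/mol. At ωB97M-V/def2-TZVP the median reaction energy for this step's class would be about -52 kcal/mol in place of -43.0 kcal/mol.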